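What sits on and next to the reacting atoms in `c1cc(-c2cn[c:7]([N:2]=[N+:3]=[N-:4])[n:6]c2)ccn1>>c1cc(-c2cn[c:7]3[n:2][n:3][n:4][n:6]3c2)ccn1`? C7 is a carbon of a six-membered ring and carries an azido group through N2. Its two ring neighbours are both nitrogens: N6 and an unlabelled one. The azido chain runs N2, N3, N4, with a formal plus charge on N3 and a formal minus charge on N4. N4 is the end of the chain, bonded to N3 alone, and neither N4 nor N6 bears a hydrogen.

The step drawn here, read from left to right, is an azide-tetrazole ring closure.

What is each molecule as a whole? The reactant is a neutral azide with two linked rings. Its pyrimidine ring bears the azido group at C7, and the ring carbon opposite C7 is joined to a pyridine ring, at the pyridine carbon opposite that ring's nitrogen. The product, `c1cc(-c2cn[c:7]3[n:2][n:3][n:4][n:6]3c2)ccn1`, is a neutral molecule that carries no formal charges. Its five-membered ring consists of C7, N2, N3, N4 and N6, and holds four nitrogens. This ring and the six-membered ring share C7 and N6.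

Which bonds are new, and which are gone? One bond forms: N6-N4 is new and closes the five-membered ring. None is gone as drawn. C7-N2, a single bond in the reactant, gains double-bond character in the new ring. N2-N3 and N3-N4, double bonds in the azido chain, stand as ring bonds in the product.

What has changed at the two atoms of the new bond? N6 has two ring bonds in the reactant and three in the product, to C7, to a ring carbon and to N4. N4 now stands between N3 and N6.

Electronic energies in the gas phase are used throughout; both levels are run on one set of geometries, from B3LYP-D3(BJ)/def2-SVP; reaction energies are differences between the reactant and the product, each at its lowest located minimum. This step's reaction energy reads 7.7 kcal/mol at B3LYP/def2-SVP and 6.9 kcal/mol at B3LYP-D3(BJ)/def2-SVP: a shift of -0.8 kcal/mol. Within the class, over 401 counted steps, the median shift is -0.8 kcal/mol and eight of ten fall between -1.2 kcal/mol and -0.3 kcal/mol; this step is among those counted and lies inside that span. As to a further step of the class, the class's rule gives that step's reaction energy at B3LYP-D3(BJ)/def2-SVP as the one at B3LYP/def2-SVP less 0.8 kcal/mol; 0.5 kcal/mol is the margin (how far that span reaches from its median); what the margin covers is the shift's spread among the counted steps, not the error of either level. On this step 7.7 kcal/mol less 0.8 kcal/mol gives 6.9 kcal/mol, which is the value computed at B3LYP-D3(BJ)/def2-SVP to the tenth.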